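The forecaster pictured `C[CH:8]([CH:2]=O)[CH3:7]>>C[CH2:8][CH2:7][CH:2]=O` as a double shift across one carbon-carbon framework. What does the drawing itself settle? C8 carries the methyl group, the formyl carbon C2 and one hydrogen, and its neighbour C7 is a methyl carbon that holds H7. C8-H7 forms and C7-C2 forms, while C7-H7 breaks and C8-C2 breaks. The formyl carbon thus moves from C8 to C7, and H7 moves the opposite way.

What would such an exchange have to pass through? The forecaster reasoned that both migrating groups would have to pass through bridging positions at once. It pictured a four-centre arrangement with C7 and C8 each partly bonded to C2 and H7. The forecaster argued that no clean cation or anion could develop to lower the cost. It reasoned that the electrons of the two breaking bonds would have to travel through a cyclic array of mostly saturated centres with poor overlap. The forecaster thought the carbonyl pi system of the formyl group could accept some electron density at the bridge.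

Where would the saddle point then sit between its two ends? The forecaster assumed that two simple aldehydes would be nearly equal in stability. It concluded that the transition state should lie symmetrically between them, with both groups roughly midway across the framework. The forecaster judged the position central. Which distances would go with that? The forecaster expected C7-C2 to be stretched past a normal single bond yet inside bonding range. It expected C8-H7 to lie about midway between a full carbon-hydrogen bond and a nonbonded contact.

Is there a single saddle point between the two aldehydes, or does an intermediate lie on the way? That has to be known before any height means anything. The path runs in one stage, through a saddle point with a single imaginary frequency of 998i cm-1. Which atoms carry the motion across it? Of the stretching of the four forming and breaking bonds in the imaginary mode, C8-H7 makes up 46%, and of the stretching of the four forming and breaking bonds in the imaginary mode, C7-H7 makes up 43%. For the two bonds to the formyl carbon, of the stretching of the four forming and breaking bonds in the imaginary mode, C7-C2 makes up 5%, and of the stretching of the four forming and breaking bonds in the imaginary mode, C8-C2 makes up 6%.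

A height needs its ends, so how far apart do the two aldehydes lie? Energies also need a convention: barriers are counted from the minimum at the reactant end of the path; unless something else is named they are given in electronic energy, in the gas phase, at ωB97M-V/def2-TZVP//B3LYP-D3(BJ)/def2-SVP. Between the two ends the calculation places a reaction energy in electronic energy between the minima at the two ends of the path at ωB97M-V/def2-TZVP//B3LYP-D3(BJ)/def2-SVP in the gas phase that comes to 1.7 kcal/mol. Then comes the height itself, the number that everything else waits on. The calculation arrives at a barrier in electronic energy above the minimum at the reactant end of the path at ωB97M-V/def2-TZVP//B3LYP-D3(BJ)/def2-SVP in the gas phase that comes to 91.8 kcal/mol. The blind forecast of 78.0 kcal/mol for the barrier in electronic energy above the minimum at the reactant end of the path at ωB97M-V/def2-TZVP//B3LYP-D3(BJ)/def2-SVP in the gas phase lies 13.8 kcal/mol under the calculated value.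

An energy says nothing about shape, so the next thing to ask for is the distances. Each changing bond has to be read against its own end of the path. The new bond to hydrogen ends up at a C8-H7 distance of 1.10 Å at the product end of the path, and the optimised structure has a C8-H7 distance of 1.29 Å at the transition state. The forecast of 1.35 Å for C8-H7 is 0.06 Å longer than the calculated value and counts as a hit. The new bond to the formyl carbon ends up at a C7-C2 distance of 1.51 Å at the product end of the path, and the saddle point has a C7-C2 distance of 1.58 Å at the transition state. The forecast of 1.95 Å for C7-C2 is 0.37 Å longer than the calculated value. What of the pair that breaks? C7-H7 goes from a C7-H7 distance of 1.10 Å at the reactant end of the path to a C7-H7 distance of 1.28 Å at the transition state. C8-C2 goes from a C8-C2 distance of 1.52 Å at the reactant end of the path to a C8-C2 distance of 1.63 Å at the transition state.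

A distance alone cannot say how much of a bond is present, and that question takes another measure. Here by bond order is meant the Wiberg bond order in the IAO basis, by charge the IAO charge, at B3LYP-D3(BJ)/def2-SVP. The forming pair shows a C8-H7 bond order of 0.43 at the transition state and a C7-C2 bond order of 0.81. The breaking pair shows a C7-H7 bond order of 0.45 and a C8-C2 bond order of 0.74. How far has each bond come? C8-H7 has covered 45% of the way to its product bond order, and C7-C2 has covered 80% of the way to its product bond order. C7-H7 has covered 54% of the way to its product bond order, and C8-C2 has covered 25% of the way to its product bond order. The four forming and breaking bonds have made 51% of their change in bond order on average, and the calculation adds a synchronicity of 0.79 at the transition state. Now the position of the saddle point along the path: the blind forecast that the transition state would be central holds: the transition state is central.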